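The ring to watch in `O=[N+]([O-])c1ccc([C:4]#[N+:1][CH2-:3])cc1.CC[C:5]#[CH:2]>>CC[C:5]1=[CH:2][C:4](c2ccc([N+](=O)[O-])cc2)=[N:1][CH2:3]1` runs through C4, N1, C3, C5 and C2: at the saddle point these reacting atoms form a ring of five atoms. On the left, C4 carries the nitrophenyl ring and is triply bonded to N1, and N1 is joined to the methylene carbon C3, which bears the formal negative charge. In the alkyne, C2 carries the hydrogen and C5 carries the ethyl group. Two new bonds close the ring: C4-C2 and C3-C5. The product as drawn is a five-membered ring with a double bond C2-C5 and a double bond C4-N1. As drawn, from left to right, this step is a 1,3-dipolar cycloaddition of a nitrile ylide to an alkyne.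

A chemist reading this wants to know three things. How high is the barrier, what is the reaction energy, and how much do those figures differ from one level to the next? The saddle point and the minima on both sides were optimised once, at B3LYP-D3(BJ)/def2-SVP, and every other level here is a single point on those structures. Here the level is B3LYP-D3(BJ)/def2-SVP in the gas phase, energies are told in electronic energy and a barrier is measured from the separated molecules, save where something else is named.

The step as drawn comes out with a barrier of 6.5 kcal/mol in electronic energy above the separated molecules at B3LYP-D3(BJ)/def2-SVP in the gas phase. Beside that stands a reaction energy of -94.3 kcal/mol in electronic energy between the separate, relaxed molecules of the two sides at B3LYP-D3(BJ)/def2-SVP in the gas phase.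

Next the basis set stays and the dispersion term comes out. The step now shows a barrier of 12.2 kcal/mol in electronic energy above the separated molecules at B3LYP/def2-SVP//B3LYP-D3(BJ)/def2-SVP in the gas phase. Its partner figure is a reaction energy of -87.5 kcal/mol in electronic energy between the separate, relaxed molecules of the two sides at B3LYP/def2-SVP//B3LYP-D3(BJ)/def2-SVP in the gas phase. At B3LYP-D3(BJ)/def2-SVP, in electronic energy, the D3(BJ) dispersion term lowers the barrier, counted from the separated molecules, by 5.7 kcal/mol.

Now the dispersion term goes back in and the basis set changes. This gives a barrier of 5.0 kcal/mol in electronic energy above the separated molecules at B3LYP-D3(BJ)/6-31G(d)//B3LYP-D3(BJ)/def2-SVP in the gas phase. Alongside it the calculation has a reaction energy of -97.9 kcal/mol in electronic energy between the separate, relaxed molecules of the two sides at B3LYP-D3(BJ)/6-31G(d)//B3LYP-D3(BJ)/def2-SVP in the gas phase. In electronic energy in the gas phase, the change from B3LYP-D3(BJ)/def2-SVP to B3LYP-D3(BJ)/6-31G(d)//B3LYP-D3(BJ)/def2-SVP lowers the barrier, counted from the separated molecules, by 1.5 kcal/mol.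

Another functional comes next, with a new basis set as well. Here the step has a barrier of 9.0 kcal/mol in electronic energy above the separated molecules at M06-2X/6-311+G(d,p)//B3LYP-D3(BJ)/def2-SVP in the gas phase. The two sides of the reaction stand at a reaction energy of -94.5 kcal/mol in electronic energy between the separate, relaxed molecules of the two sides at M06-2X/6-311+G(d,p)//B3LYP-D3(BJ)/def2-SVP in the gas phase. In electronic energy in the gas phase, the change from B3LYP-D3(BJ)/def2-SVP to M06-2X/6-311+G(d,p)//B3LYP-D3(BJ)/def2-SVP raises the barrier, counted from the separated molecules, by 2.5 kcal/mol.

The remaining two levels share one functional and differ in basis set. The first of them yields a barrier of 9.8 kcal/mol in electronic energy above the separated molecules at ωB97X-D/6-311+G(d,p)//B3LYP-D3(BJ)/def2-SVP in the gas phase. With it goes a reaction energy of -98.4 kcal/mol in electronic energy between the separate, relaxed molecules of the two sides at ωB97X-D/6-311+G(d,p)//B3LYP-D3(BJ)/def2-SVP in the gas phase. In electronic energy in the gas phase, the change from B3LYP-D3(BJ)/def2-SVP to ωB97X-D/6-311+G(d,p)//B3LYP-D3(BJ)/def2-SVP raises the barrier, counted from the separated molecules, by 3.3 kcal/mol. The second yields a barrier of 10.7 kcal/mol in electronic energy above the separated molecules at ωB97X-D/def2-TZVP//B3LYP-D3(BJ)/def2-SVP in the gas phase. With that goes a reaction energy of -96.9 kcal/mol in electronic energy between the separate, relaxed molecules of the two sides at ωB97X-D/def2-TZVP//B3LYP-D3(BJ)/def2-SVP in the gas phase. In electronic energy in the gas phase, the change from B3LYP-D3(BJ)/def2-SVP to ωB97X-D/def2-TZVP//B3LYP-D3(BJ)/def2-SVP raises the barrier, counted from the separated molecules, by 4.2 kcal/mol.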